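`CO[C@@H:5]([CH2:6][CH:4]=[CH2:2])[CH:9]=[CH2:7]>>CO/[CH:5]=[CH:9]\[CH2:7][CH2:2][CH:4]=[CH2:6]` is the methoxy member, and `FC(F)(F)[C@H:5]([CH2:6][CH:4]=[CH2:2])[CH:9]=[CH2:7]>>FC(F)(F)/[CH:5]=[CH:9]\[CH2:7][CH2:2][CH:4]=[CH2:6]` is the trifluoromethyl member. The two reactions drawn here belong to one class: read from left to right, each is a Cope rearrangement.

In both reactions the reactant is an open chain of six carbon atoms in the sequence C7, C9, C5, C6, C4, C2, with a double bond at each end of the chain, C9-C7 and C2-C4. C5 is a stereocentre that carries a hydrogen atom and the varied group. The same bonds change in both members. The bond C2-C7 forms between the two terminal carbons, and the bond C6-C5 breaks. C9-C7 drops to a single bond, and C2-C4 drops to a single bond. C4-C6 rises to a double bond, and C5-C9 rises to a double bond. The one group that differs sits directly on C5, an atom at one end of the breaking bond C6-C5: the methoxy member has a methoxy group there, bound through oxygen, and the trifluoromethyl member has a trifluoromethyl group, bound through carbon. Each product is again an open chain, in the sequence C6, C4, C2, C7, C9, C5, with double bonds C4-C6 and C5-C9 and with C2 and C7 as methylene carbons between them. The varied group stands on C5 of the C5-C9 double bond, drawn cis to C7.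

Either member's barrier starts from the reactant at its lowest located minimum; the kind of energy and the medium stay the same throughout: electronic energy, in the gas phase; a gap is called only where it is larger than 1.0 kcal/mol; the energies at both levels rest on the geometries optimised at B3LYP-D3(BJ)/def2-SVP. The methoxy member's barrier stands at 36.0 kcal/mol and the trifluoromethyl member's at 37.3 kcal/mol at M06-2X/def2-TZVP; the gap is 1.3 kcal/mol, and the lower barrier is the methoxy member's. At ωB97M-V/def2-TZVP, the methoxy member has a barrier of 38.6 kcal/mol and the trifluoromethyl member one of 39.5 kcal/mol; the gap, 0.9 kcal/mol, is too close to call. Between M06-2X/def2-TZVP and ωB97M-V/def2-TZVP the two barriers move by +2.6 kcal/mol (the methoxy member) and +2.2 kcal/mol (the trifluoromethyl member): the gap (the trifluoromethyl member's barrier less the methoxy member's) goes from +1.3 kcal/mol to +0.9 kcal/mol and so moves by 0.4 kcal/mol. For the 249 pairs counted in this class, which 192 reactions make up, a single barrier moves by a median of 2.4 kcal/mol, the gap of a pair by a median of 0.3 kcal/mol, signs left aside; eight of ten gaps stay within 0.5 kcal/mol; of the 147 pairs whose gap is called at M06-2X/def2-TZVP, the order at ωB97M-V/def2-TZVP is the same in 133, the reverse in none and too close to call in 14; this pair is one of those counted. Turning to a further pair of the class, what the gap is at M06-2X/def2-TZVP serves as the estimate at ωB97M-V/def2-TZVP, and eight of ten stay within 0.5 kcal/mol of that; against a gap's 0.3 kcal/mol, a barrier's own median move is 2.4 kcal/mol: twice as much or more; the 0.5 kcal/mol comes from the spread of the gaps' moves and says nothing of the error of either level. With 0.4 kcal/mol, the move of this pair's gap lies within the allowance of 0.5 kcal/mol; the order of the two is called at M06-2X/def2-TZVP and too close to call at ωB97M-V/def2-TZVP.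

How often such an estimate holds was counted on some computed cases of the class; for further cases it may hold less often.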